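`Nc1ncnc2c1c(-c1ccc(Oc3ccccc3)nc1)nn2[C@@H]1CCCN(C(=O)[CH2:3][Cl:5])C1.CNC(=O)[C@H](C[S-:4])NC(C)=O`

A forecaster shown only the structures would look first at the methylene carbon C3. The reaction as drawn is `Nc1ncnc2c1c(-c1ccc(Oc3ccccc3)nc1)nn2[C@@H]1CCCN(C(=O)[CH2:3][Cl:5])C1.CNC(=O)[C@H](C[S-:4])NC(C)=O>>CNC(=O)[C@H](C[S:4][CH2:3]C(=O)N1CCC[C@@H](n2nc(-c3ccc(Oc4ccccc4)nc3)c3c(N)ncnc32)C1)NC(C)=O.[Cl-:5]`. As drawn, from left to right, this step is a displacement of chloride from a chloroacetamide by a thiolate. In the substrate, C3 stands between the amide carbonyl and Cl5, and the amide nitrogen belongs to a six-membered ring. The cysteine thiolate carries its formal negative charge on S4. C3-S4 forms and C3-Cl5 breaks.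

The forecaster pictured S4 attacking C3 in one step. It reasoned that C3 should be open to attack, with only hydrogens and the carbonyl group on it. It also thought that the neighbouring carbonyl should lower the barrier by spreading the negative charge. The forecaster argued that the thiolate should be bound strongly to the substrate, and that much of this binding would be given up at the transition state. The forecaster expected the step to be clearly exothermic, since a strong carbon-sulfur bond would form and chloride would be a stable ion. It reasoned that the barrier should be real all the same. A tighter arrangement at the transition state was thought to add a little to the free energy barrier. The forecaster reasoned that the large atoms should make both partial bonds long. It expected a stretched C3-Cl5 bond, and a forming C3-S4 bond that would stay distant from its value in the product.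

The numbers come from OrbMol v2, a neural network potential that learned from ωB97M-V/def2-TZVPD calculations; only one starting conformer was followed. From here on, what follows is free energy (low modes after Grimme, 1 atm) from OrbMol v2 in the gas phase, with each barrier counted from the complex of the two partners, wherever nothing else is named. The climb comes out as a 14.8 kcal/mol barrier. The blind forecast of 11.5 kcal/mol for the barrier lies 3.3 kcal/mol under the calculated value.

The geometry of the saddle point comes next. The attacking sulfur, C3 and the leaving chlorine define an angle S4-C3-Cl5 of 172° at the transition state. The bond orders are of Wiberg's kind from GFN2-xTB and the charges are GFN2-xTB charges, on the potential's geometries. The two changing bonds carry a bond order of 0.40 for C3-S4 at the transition state and a bond order of 0.47 for C3-Cl5. For the bond to chlorine, the optimised structures give a C3-Cl5 distance of 1.80 Å at the reactant end of the path and a C3-Cl5 distance of 2.22 Å at the transition state. The forecast of 2.25 Å for C3-Cl5 is 0.03 Å longer than the calculated value and counts as a hit. For the bond to sulfur, the corresponding structures give a C3-S4 distance of 1.81 Å at the product end of the path and a C3-S4 distance of 2.44 Å at the transition state. The forecast of 2.58 Å for C3-S4 is 0.14 Å longer than the calculated value and counts as a hit.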